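How far can the median of a class of reactions stand in for one of its members? The question is put here to one cycloaddition, and the drawings come before the numbers.

What reacts with what? The ketene `C[C:5](C)=[C:7]=O` carries two methyl groups on C5, and C5 is joined by a double bond to C7, which bears its own oxygen. The partner `N[CH:6]=[O:8]` is formamide, with the amino group on C6 and a double bond from C6 to O8. The product `C[C:5]1(C)[C:7](=O)[O:8][CH:6]1N` is a ring of four atoms.

Which bonds must change? C5-C6 forms and C7-O8 forms. C5-C7 drops to a single bond, and so does C6-O8. The second oxygen on C7 stays where it was, outside the ring.

To what group of reactions does this one belong?

The members of the class share this much: C5-C6 and C7-O8 form, and C5-C7 and C6-O8 change their bond order, from two reactant molecules, in the RGD1 data set, computed anew at B3LYP-D3(BJ)/def2-SVP. Nothing else is shared by rule. The numbers of the class are counted over 40 of the reactions of this class from the RGD1 data set that we have computed anew, each with a path of our own that joins its two ends.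

How long are the two new bonds at the saddle points counted there? For the carbon-carbon bond the count gives a 10th-percentile C5-C6 length of 1.68 Å at the transition states of the class and a 90th-percentile C5-C6 length of 2.07 Å. For the carbon-oxygen bond it gives a 90th-percentile C7-O8 length of 2.36 Å.

What does that say for the present pair? For the carbon-carbon bond, the class card's estimate of 1.83 Å for C5-C6 at the transition state, made without this reaction, came out 0.58 Å too short. For the carbon-oxygen bond, the class card's estimate of 2.14 Å for C7-O8 at the transition state, made without this reaction, came out 0.54 Å too long. The optimised saddle point itself has C5-C6 at 2.41 Å and C7-O8 at 1.60 Å at the transition state.

Which of the two new bonds has come further there? A word on the measure is needed: the bond orders are of Wiberg's kind, in the IAO basis, at B3LYP-D3(BJ)/def2-SVP. By that measure, at the transition state, C7-O8 is further along than C5-C6. As for the place of the saddle point on the path, this is a central transition state.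

Now the energies, and with them a convention: unless something else is named, an energy here is an electronic energy at ωB97M-V/def2-TZVP on geometries from B3LYP-D3(BJ)/def2-SVP in the gas phase, and a barrier is counted from the complex of the two partners.

Where does the anchor lie? The count over the class yields a median barrier of the class of 58.0 kcal/mol in electronic energy above the complex of the two partners. Toward the bottom of the spread stands a 10th-percentile barrier of the class of 35.1 kcal/mol. The matching count for the two ends of the path is a median reaction energy of the class of 8.9 kcal/mol in electronic energy.

What does the card make of this reaction when it is left out of the count? Here the class card's estimate of 58.7 kcal/mol for the barrier in electronic energy above the complex of the two partners at ωB97M-V/def2-TZVP//B3LYP-D3(BJ)/def2-SVP in the gas phase, made without this reaction, came out 29.3 kcal/mol too high. How far does such an estimate go astray over the whole count? The test returns a mean absolute error of 12.3 kcal/mol for the card's own estimate of the barrier in electronic energy (the median of the other members), each member left out in turn.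

What remains is the case's own result. Between the ends of its path the calculation finds a reaction energy of -18.4 kcal/mol in electronic energy between the minima at the two ends of the path at ωB97M-V/def2-TZVP//B3LYP-D3(BJ)/def2-SVP in the gas phase. The climb to the four-atom ring of reacting atoms comes out as a 29.4 kcal/mol barrier in electronic energy above the complex of the two partners at ωB97M-V/def2-TZVP//B3LYP-D3(BJ)/def2-SVP in the gas phase.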